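`C[Si](C)(C)[C:4](C)=[C:2]=O.[CH2:6]=[O:1]>>C[Si](C)(C)[C@@:4]1(C)[C:2](=O)[O:1][CH2:6]1` and `C[C:4](Cl)=[C:2]=O.[CH2:6]=[O:1]>>C[C@@:4]1(Cl)[C:2](=O)[O:1][CH2:6]1`

The two reactions drawn here belong to one class: read from left to right, each is a [2+2] cycloaddition of a ketene with a carbonyl compound to a beta-lactone.

Same in both: one partner is formaldehyde, C6 double-bonded to O1, and the other is a ketene, with C4 double-bonded to C2 and C2 double-bonded to its own oxygen. C4 carries a methyl group in both. The bond changes are shared as well: C4-C6 forms, joining the substituted ketene carbon to the formaldehyde carbon, and C2-O1 forms, joining the central ketene carbon to the formaldehyde oxygen. So two bonds form. C4-C2 drops to a single bond and C6-O1 drops to a single bond, and each pair of atoms stays linked. The one thing changed is the remaining substituent on C4. In the trimethylsilyl member it is a trimethylsilyl group, attached through silicon; in the chloro member it is a chlorine atom. Either way the group sits directly on C4, an atom that gains a bond. Each product is a beta-lactone, a four-membered ring of three carbons and one oxygen. In that ring C2 is the lactone carbonyl carbon, bonded to O1 and C4, C6 is a methylene between O1 and C4, and C4 is a stereocentre bearing the methyl group and the varied group.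

The numbers compared are electronic energies in the gas phase; both members' barriers are counted from the separated molecules; gaps of 1.0 kcal/mol or less are left uncalled; both levels use one set of geometries, optimised at B3LYP-D3(BJ)/def2-SVP.

The trimethylsilyl member comes to a barrier of 26.5 kcal/mol at M06-2X/def2-TZVP, the chloro member to one of 20.9 kcal/mol: the two lie 5.6 kcal/mol apart, and the chloro member has the lower barrier.

At ωB97M-V/def2-TZVP the calculation gives 25.2 kcal/mol for the trimethylsilyl member and 20.0 kcal/mol for the chloro member; the gap is 5.2 kcal/mol, and the lower barrier is the chloro member's.

With the change of level the trimethylsilyl member's barrier moves by -1.3 kcal/mol and the chloro member's by -0.9 kcal/mol; taken as the chloro member's barrier less the trimethylsilyl member's, the gap is -5.6 kcal/mol at M06-2X/def2-TZVP and -5.2 kcal/mol at ωB97M-V/def2-TZVP, a move of 0.4 kcal/mol.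

For the 461 pairs counted in this class, which 357 reactions make up, by size, the median move is 1.0 kcal/mol for a barrier and 0.2 kcal/mol for a gap, and eight gaps of ten move by 0.6 kcal/mol or less; among the 335 pairs with a called gap at M06-2X/def2-TZVP the order is the same at ωB97M-V/def2-TZVP for 322, the other way round for none and too close to call for 13; this pair is one of those counted.

For a further pair of this class, the gap at ωB97M-V/def2-TZVP is estimated as the gap at M06-2X/def2-TZVP, plus or minus 0.6 kcal/mol in eight cases of ten; a single barrier is another matter: its median move, 1.0 kcal/mol, is at least twice the gap's, 0.2 kcal/mol; these numbers are on the change of level alone, not on how true either level is.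

This pair's own move of the gap, 0.4 kcal/mol, lies within the 0.6 kcal/mol that covers eight cases of ten; the order of the two holds, with the chloro member the lower at M06-2X/def2-TZVP as at ωB97M-V/def2-TZVP.

How often such an estimate holds was counted on some computed cases of the class; for further cases it may hold less often.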